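`FC(F)(F)[C:3]#[N+:7][O-:8].CO/[CH:6]=[CH:4]/C=O`

The forecaster thought first of polarity when it saw the two molecules. It reasoned that the trifluoromethyl group would pull electron density away from C3. It reasoned that the methoxy group would push density into the double bond while the aldehyde group would pull it out, so that C4 should be the carbon with density to give. The forecaster concluded that such a good electronic pairing would let the carbon-carbon contact tighten to a fairly short distance, while the oxygen-carbon contact should stay clearly longer. On the energy, the forecaster argued that the electronic cost should be slight, and that the price of the barrier would come from bringing two free molecules into one arrangement. On the position of the saddle point, it reasoned that both new bonds would still be long against their final lengths and that the reaction should release much free energy, so that the transition state should come early.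

What has to be known before any of this can be weighed? To begin with, who is who: partner A is `[O-:8][N+:7]#[C:3]C(F)(F)F`, which bears C3, N7 and O8, and partner B is `CO/[CH:6]=[CH:4]/C=O`, which bears C4 and C6. The whole change, with labels, is `FC(F)(F)[C:3]#[N+:7][O-:8].CO/[CH:6]=[CH:4]/C=O>>CO[C@H:6]1[O:8][N:7]=[C:3](C(F)(F)F)[C@@H:4]1C=O`. As drawn, C3-C4 forms and O8-C6 forms, and a ring of five atoms closes in the product `CO[C@H:6]1[O:8][N:7]=[C:3](C(F)(F)F)[C@@H:4]1C=O`. The triple bond C3-N7 drops to a double bond, and the double bond C4-C6 drops to a single bond.

How does the path run? In the calculation, the path runs in one stage, and the reacting atoms make a ring of five at the saddle point, with partner B in its s-cis shape.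

How long is the carbon-carbon contact there? The optimised saddle point has C3-C4 at 2.21 Å at the transition state, against C3-C4 at 1.51 Å at the product end of the path. On this distance, the blind forecast of 2.15 Å for C3-C4 at the transition state is 0.06 Å shorter than the calculated value and counts as a hit.

What about the oxygen end? The same structure shows O8-C6 at 2.50 Å, and the finished ring has O8-C6 at 1.46 Å at the product end of the path. The blind forecast of 2.50 Å for O8-C6 at the transition state is exactly the calculated value and counts as a hit.

Lengths alone do not tell how much bonding has been made, and a measure is needed: bond orders are Wiberg bond orders in the IAO basis, at B3LYP-D3(BJ)/def2-SVP. By that measure C3-C4 has made 28% of its change in bond order at the transition state, and O8-C6 has made 17% of its change in bond order. Over both, the two forming bonds have made 23% of their change in bond order on average. Where, then, does the saddle point lie on the way from reactants to product? The blind forecast that the transition state would be early holds: the saddle point is early.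

Now the energies, and with them a convention: energies are given in free energy (low modes after Grimme, 1 atm) at ωB97M-V/def2-TZVP//B3LYP-D3(BJ)/def2-SVP in the gas phase, unless something else is named, and a barrier is counted from the separated molecules. What does it cost to bend each molecule into the shape it has at the saddle point, and what comes back from their contact? The decomposition says that the 17.6 kcal/mol of electronic energy to distort partner A, the 5.7 kcal/mol of electronic energy to distort partner B and the electronic interaction energy of -16.8 kcal/mol between them add up to the barrier of 6.5 kcal/mol in electronic energy above the separated molecules at B3LYP-D3(BJ)/def2-SVP in the gas phase.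

How far does the answer depend on the functional? That can be asked directly, and keeping the structures of the saddle point and of the minima on both sides as B3LYP-D3(BJ)/def2-SVP gave them, the barrier in free energy (low modes after Grimme, 1 atm) above the separated molecules in the gas phase is 19.9 kcal/mol at B3LYP-D3(BJ)/def2-SVP, 18.7 kcal/mol at B3LYP-D3(BJ)/6-31G(d), 23.7 kcal/mol at M06-2X/6-31G(d), 27.9 kcal/mol at ωB97X-D/def2-TZVP and 25.5 kcal/mol at ωB97M-V/def2-TZVP.

Does a surrounding medium change the climb? For acetonitrile, going from the gas phase to the SMD (solvation model based on density) continuum model of acetonitrile at B3LYP-D3(BJ)/def2-SVP, in electronic energy, raises the barrier, counted from the separated molecules, by 1.7 kcal/mol. For toluene, going from the gas phase to the SMD (solvation model based on density) continuum model of toluene at B3LYP-D3(BJ)/def2-SVP, in electronic energy, raises the barrier, counted from the separated molecules, by 1.5 kcal/mol.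

What lies at the far end of the path? The ring closure comes with a reaction energy of -33.8 kcal/mol in free energy (low modes after Grimme, 1 atm) between the separate, relaxed molecules of the two sides at ωB97M-V/def2-TZVP//B3LYP-D3(BJ)/def2-SVP in the gas phase.

That leaves the one figure against which the barrier estimate is to be set. The calculation finds a 25.5 kcal/mol barrier in free energy (low modes after Grimme, 1 atm) above the separated molecules at ωB97M-V/def2-TZVP//B3LYP-D3(BJ)/def2-SVP in the gas phase. For the height of the climb, the blind forecast of 19.0 kcal/mol for the barrier in free energy (low modes after Grimme, 1 atm) above the separated molecules at ωB97M-V/def2-TZVP//B3LYP-D3(BJ)/def2-SVP in the gas phase lies 6.5 kcal/mol under the calculated value.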